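`Fc1ccccc1[C:3]#[N+:1][S-:8].CS[C:2]#[C:6]C`

Two bonds have to be made, C3-C2 and S8-C6, in `Fc1ccccc1[C:3]#[N+:1][S-:8].CS[C:2]#[C:6]C>>CS[c:2]1[c:3](-c2ccccc2F)[n:1][s:8][c:6]1C`. As drawn, from left to right, this step is a 1,3-dipolar cycloaddition of a nitrile sulfide to an alkyne.

The nitrile sulfide `Fc1ccccc1[C:3]#[N+:1][S-:8]` offers a chain of three atoms: C3, N1 and S8. C3 carries the fluorinated phenyl ring and is drawn in a triple bond to N1. N1 bears the formal positive charge, and S8, at the other end of the chain, bears the formal negative charge. The alkyne `CS[C:2]#[C:6]C` has its triple bond between C2 and C6. C2 bears the methylthio group and C6 the methyl group. Neither new bond exists in the reactants: C3 and C2 sit on separate molecules, and so do S8 and C6. Each end of the chain has to find one alkyne carbon, C3 going to C2 and S8 going to C6.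

The product `CS[c:2]1[c:3](-c2ccccc2F)[n:1][s:8][c:6]1C` holds a five-membered ring. Going round it, one meets C2, C3, N1, S8 and C6. The fluorinated phenyl ring stays on C3, the methylthio group on C2 and the methyl group on C6. C3-N1 and C2-C6, drawn as triple bonds in the reactants, are both ring bonds there.

Two distances are to watch along the path, from C3 to C2 and from S8 to C6. Unless something else is named, an energy here is an electronic energy at B3LYP-D3(BJ)/def2-SVP in the gas phase, and a barrier is counted from the complex of the two partners. By bond order is meant the Wiberg bond order in the IAO basis, by charge the IAO charge.

How far apart do C3 and C2 stand, and S8 and C6, near the start of the stretch in which the bonds change? 3% into the stretch of the path in which the bonds change, the electronic energy at B3LYP-D3(BJ)/def2-SVP in the gas phase stands at 14.5 kcal/mol above the complex of the two partners; C3-C2 is 2.64 Å long (bond order 0.06), S8-C6 is 2.87 Å long (0.09).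

Where does the transition state that forms C3-C2 and S8-C6 lie? The transition state lies at 23% of the stretch of the path in which the bonds change. Judged by how far the bond changes have come, the transition state is early.

How high is the transition state in which C3-C2 and S8-C6 are forming? The climb comes to a barrier of 17.9 kcal/mol in electronic energy above the complex of the two partners at B3LYP-D3(BJ)/def2-SVP in the gas phase. Beside it stands a barrier of 18.6 kcal/mol in electronic energy above the complex of the two partners at ωB97M-V/def2-TZVP//B3LYP-D3(BJ)/def2-SVP in the gas phase. The path runs in one stage.

What do C3-C2 and S8-C6 look like beyond the transition state? 52% into the stretch of the path in which the bonds change, the electronic energy at B3LYP-D3(BJ)/def2-SVP in the gas phase stands at 1.0 kcal/mol above the complex of the two partners; C3-C2 is 1.87 Å long (bond order 0.72), S8-C6 is 2.40 Å long (0.65).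

At 52% of that stretch the path is not yet at its end: the energy there lies 68.3 kcal/mol above the minimum at the product end of the path. The whole path carries a -67.3 kcal/mol reaction energy in electronic energy between the minima at the two ends of the path at B3LYP-D3(BJ)/def2-SVP in the gas phase. On the same geometries the more reliable ωB97M-V/def2-TZVP gives this step a reaction energy of -77.4 kcal/mol.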